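Put yourself beside the forecaster at the first glance: the forecaster thought of a cyclic group transfer, in which a whole ethyl group would change carbons while a hydrogen would change oxygens. Before you hear the reasons, read the drawing yourself. The reactant is `C[CH2:8][CH:5](NC[C:3](C)=[O:7])[OH:4]` and the product is `C[CH2:8][C:3](C)(CN[CH:5]=[O:4])[OH:7]`. What must change between the two pictures? C5-C8 breaks and O4-H4 breaks. C8-C3 forms and O7-H4 forms. C3-O7 drops to a single bond, and C5-O4 rises to a double bond. How many atoms take part? Six: C8, C5, O4, H4, O7 and C3 make a ring at the transition state.

Now the reasons. The forecaster reasoned that a saturated carbon would be a poor bridging atom, since its bonding was thought to be highly directional. It reasoned that C8 would have to be bonded in part to both C5 and C3, with its substituents inverted or roughly flat. An alkyl shift of this kind was expected to cost a good deal more than the shift of a hydrogen between carbons. Two helpers were expected. The forecaster thought that the lone pair of the nitrogen on C5 would support the growing double-bond character at C5. It reasoned also that the hydrogen arriving at O7 should make C3 more ready to accept C8. The barrier should be high all the same, in the forecaster's view. On geometry, the forecaster argued that both carbon-carbon bonds would have to be stretched for a carbon to bridge, so it expected a central transition state. It expected C8-C3 to be somewhat the longer of the two contacts.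

What does the calculation give? Take the geometry of the ring to begin with. The saddle point shows lengths of 2.12 Å for C5-C8 and 1.33 Å for O4-H4 and 2.28 Å for C8-C3 and 1.10 Å for O7-H4 at the transition state. To speak of bonding you need a convention: the bond orders are of Wiberg's kind, in the IAO basis and the charges are IAO charges, at B3LYP-D3(BJ)/def2-SVP on the data set's geometries. For the two carbon-carbon contacts the calculation gives a C5-C8 bond order of 0.43 at the transition state and a C8-C3 bond order of 0.38. On the two bonds that form: the bond order of O7-H4 at the transition state, 0.54, is larger than that of C8-C3, 0.38. And the hydrogen between its two oxygens? At the transition state, O4-H4 and O7-H4 are about equally far along. Over the ring as a whole, the four forming and breaking bonds have made 57% of their change in bond order on average at the transition state.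

How high is the saddle point? You need the convention for energies here: barriers are counted from the reactant as the data set optimised it on its own; unless something else is named they are given in electronic energy, in the gas phase, at B3LYP-D3/TZVP. Bond orders and charges are ours, at B3LYP-D3(BJ)/def2-SVP on the geometries of the RGD1 data set; the energies are that set's own, at B3LYP-D3/TZVP; the set assigned the saddle point to this reaction with a trained classifier, and it reports no path followed from it at a DFT level. The data set lists this step in the opposite direction: the side told here as the reactant is the one that it lists as the product, and the barrier told here is counted from the data set's own energies of the saddle point and of that side. For the climb the calculation gives a barrier of 69.3 kcal/mol in electronic energy at B3LYP-D3/TZVP in the gas phase (above the reactant as the data set optimised it on its own). Between the two sides it gives a reaction energy in electronic energy at B3LYP-D3/TZVP in the gas phase (between the molecules of the two sides, each as the data set optimised it on its own) that comes to -14.5 kcal/mol. For the way back it gives a reverse barrier in electronic energy at B3LYP-D3/TZVP in the gas phase (above the product as the data set optimised it on its own) that comes to 83.8 kcal/mol.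

Now go through the items one at a time. On the barrier: the blind forecast of 50.0 kcal/mol for the barrier in electronic energy at B3LYP-D3/TZVP in the gas phase (above the reactant as the data set optimised it on its own) lies 19.3 kcal/mol under the calculated value. On the bond that breaks at C8: the blind forecast of 2.10 Å for C5-C8 at the transition state is 0.02 Å shorter than the calculated value and counts as a hit. On the bond that forms at C8: the forecast of 2.20 Å for C8-C3 is 0.08 Å shorter than the calculated value and counts as a hit. On the position of the saddle point: the blind forecast that the transition state would be central holds: this is a central transition state.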